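`C[C:4]1=[CH:3][CH:6]=[CH:8]CC1.C[C:9]#[C:1]C=O`

On the diene side, C4 of `C[C:4]1=[CH:3][CH:6]=[CH:8]CC1` carries a methyl group and a ring methylene, C8 carries a hydrogen and the other ring methylene, and C3 and C6 between them each carry one hydrogen. The ring as drawn has six members. On the alkyne side, C1 of `C[C:9]#[C:1]C=O` carries the aldehyde group and C9 carries a methyl group. The whole step is drawn as `C[C:4]1=[CH:3][CH:6]=[CH:8]CC1.C[C:9]#[C:1]C=O>>C[C@:4]12CC[C@H:8]([CH:6]=[CH:3]1)[C:9](C)=[C:1]2C=O`. Two bonds form, C4-C1 and C8-C9. In the drawing, C3-C6 rises to a double bond, while C4-C3 and C6-C8 each drop to a single bond. C1-C9 goes from a triple bond to a double bond, and the aldehyde group stays on C1.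

The step drawn here, read from left to right, is a Diels-Alder reaction with an alkyne as the dienophile.

Turning an acyl group about its bond to the alkyne carbon can give more than one saddle point, and only one of them is given here, so its barrier is not shown to be the lowest; a check of eight reactions of amide, aldehyde, trifluoromethyl ketone and diester alkynes (b3lyp-d3bj with def2-svp, up to five starts each) found two to four, the two lowest about the same in height on six, close on two.

The forecaster reasoned that the ring held the diene in a cisoid geometry and spared it the usual conformational penalty. The methyl group on C4 was expected to raise the electron density of the diene, while the aldehyde group on C1 should withdraw density from the alkyne. An alkyne was expected to be a more reluctant dienophile than an alkene, and the forecaster judged the diene to be only mildly activated. A quaternary bridgehead at C4 was expected to add some cost at the forming C4-C1 bond. For the overall energy change, the forecaster reasoned that two sigma bonds would replace two pi bonds. One of these should be the second pi bond of the triple bond, which should make the step more exothermic than an alkene addition. The lost diene conjugation and the cost of the bicyclic framework were expected to trim that gain.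

The setting, unless another is named: electronic energy, ωB97M-V/def2-TZVP//B3LYP-D3(BJ)/def2-SVP, the gas phase, with a barrier measured from the separated molecules.

The calculation finds an 18.4 kcal/mol barrier at ωB97M-V/def2-TZVP//B3LYP-D3(BJ)/def2-SVP in the gas phase, in electronic energy, above the separated molecules.

The blind forecast of 19.5 kcal/mol for the barrier in electronic energy above the separated molecules at ωB97M-V/def2-TZVP//B3LYP-D3(BJ)/def2-SVP in the gas phase lies 1.1 kcal/mol over the calculated value and counts as a hit.

The same saddle point can be quoted in other kinds of energy, each step of the ladder adding a further term. With the zero-point term, the climb stands at a 20.3 kcal/mol barrier at ωB97M-V/def2-TZVP//B3LYP-D3(BJ)/def2-SVP in the gas phase, in electronic energy with zero-point energy, above the separated molecules. The next rung is a 19.3 kcal/mol barrier at ωB97M-V/def2-TZVP//B3LYP-D3(BJ)/def2-SVP in the gas phase, in enthalpy, above the separated molecules.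

The free energy of activation is the free-energy difference between the saddle point and its reactants in a chosen standard state, the quantity that enters the rate through transition-state theory.

The harmonic treatment of all modes yields a 34.6 kcal/mol barrier at ωB97M-V/def2-TZVP//B3LYP-D3(BJ)/def2-SVP in the gas phase, in free energy (harmonic, 1 atm), above the separated molecules. Going from electronic energy to free energy (harmonic, 1 atm) at B3LYP-D3(BJ)/def2-SVP in the gas phase raises the barrier, counted from the separated molecules, by 16.2 kcal/mol. Handling the low modes after Grimme gives a 34.5 kcal/mol barrier at ωB97M-V/def2-TZVP//B3LYP-D3(BJ)/def2-SVP in the gas phase, in free energy (low modes after Grimme, 1 atm), above the separated molecules. A change of standard state comes next, and the harmonic treatment then yields a 32.7 kcal/mol barrier at ωB97M-V/def2-TZVP//B3LYP-D3(BJ)/def2-SVP in the gas phase, in free energy (harmonic, 1 M), above the separated molecules. With the low modes after Grimme, the same standard state gives a 32.6 kcal/mol barrier at ωB97M-V/def2-TZVP//B3LYP-D3(BJ)/def2-SVP in the gas phase, in free energy (low modes after Grimme, 1 M), above the separated molecules.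

The step leads to `C[C:9]1=[C:1](C=O)[C@:4]2(C)[CH:3]=[CH:6][C@H:8]1CC2`, in which C3-C6 and C1-C9 are the two ring double bonds as drawn. The path shows a -43.5 kcal/mol reaction energy at B3LYP-D3(BJ)/def2-SVP in the gas phase, in electronic energy, between the minima at the two ends of the path. The path also shows a -45.9 kcal/mol reaction energy at ωB97M-V/def2-TZVP//B3LYP-D3(BJ)/def2-SVP in the gas phase, in electronic energy, between the minima at the two ends of the path. The calculation gives a -51.2 kcal/mol reaction energy at ωB97M-V/def2-TZVP//B3LYP-D3(BJ)/def2-SVP in the gas phase, in electronic energy, between the separate, relaxed molecules of the two sides.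

The blind forecast of -42.0 kcal/mol for the reaction energy in electronic energy between the separate, relaxed molecules of the two sides at ωB97M-V/def2-TZVP//B3LYP-D3(BJ)/def2-SVP in the gas phase lies 9.2 kcal/mol over the calculated value.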